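I take the bonds of this step as drawn: `O=CC1=CCC[CH:8][C@]2(C1)Oc1ccc(O)cc1C2=O.COC(=O)[CH:9]=[CH2:1]>>COC(=O)[CH:9][CH2:1][C@@H:8]1CCC=C(C=O)C[C@]12Oc1ccc(O)cc1C2=O`. C8-C1 forms. That is the one new bond, and nothing breaks. C1-C9 drops to a single bond. The reaction is an addition of a carbon radical to an alkene that bears an acceptor group.

Now the neighbours. The substrate has a seven-membered carbocycle, with an aldehyde group on its ring double bond. C8 is a ring atom that bears one hydrogen. Its other ring neighbour is the spiro carbon, which bears a ring oxygen and a ketone carbon. On the other partner, C1 is the methylene end of the methyl acrylate. C9 bears the ester group. In the product, C9 is the radical carbon, and C8 carries the new chain.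

Three questions are open. How far apart are C8 and C1 at the transition state? What has happened to C1-C9 there? How high is the barrier?

I need a reference for the alkene bond, and the reactant has C1-C9 measuring 1.32 Å at the reactant end of the path. The transition state shows C8-C1 measuring 2.26 Å at the transition state, alongside C1-C9 measuring 1.36 Å at the transition state. For comparison, the product has C8-C1 measuring 1.54 Å at the product end of the path, alongside C1-C9 measuring 1.49 Å at the product end of the path.

I turn to the energies. Here, read electronic energy, gas phase, counted from the complex of the two partners, unless said otherwise. The neural network potential OrbMol v2 gave energies and geometries alike. I get a barrier of 9.8 kcal/mol. Where does the step finish? I find a -22.3 kcal/mol reaction energy, between the minima at the two ends of the path. Only one starting conformer was followed. The potential's training target was ωB97M-V/def2-TZVPD, which it reproduces approximately.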